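What can be read off before any energy is known? The step is drawn as `C[C:7]#[N+:4][C-:8](c1ccc([N+](=O)[O-])cc1)[CH:6]=[CH2:9]>>C[C:7]1=[N:4][C:8](c2ccc([N+](=O)[O-])cc2)=[CH:6][CH2:9]1`. C7 carries a methyl group and is bonded to the formally positive N4. C8, the formally negative carbon on the other side of N4, carries a nitrophenyl group and a vinyl group, whose inner carbon is C6 and whose methylene end is C9. On the right C7-C9 forms, C6-C9 drops to a single bond and C8-C6 rises to a double bond, while C7-N4 is drawn triple on the left and double on the right. The product as drawn holds a five-membered ring. The step drawn here, read from left to right, is a 1,5-electrocyclisation of a C-vinyl nitrile ylide.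

What has to be known next? How high is the barrier to this closure, and what exactly does such a figure count? Which kind of energy, which level, which medium? A convention has to come before any number. Energies are given in electronic energy at ωB97M-V/def2-TZVP//B3LYP-D3(BJ)/def2-SVP in the gas phase, unless something else is named, and a barrier is counted from the reactant at its lowest located minimum. Under it the calculation places the saddle point at a barrier of 9.0 kcal/mol in electronic energy above the reactant at its lowest located minimum at ωB97M-V/def2-TZVP//B3LYP-D3(BJ)/def2-SVP in the gas phase.

Does the zero-point term change that figure? With it included, the computed value is a barrier of 8.5 kcal/mol in electronic energy with zero-point energy above the reactant at its lowest located minimum at ωB97M-V/def2-TZVP//B3LYP-D3(BJ)/def2-SVP in the gas phase. The enthalpy of activation is the enthalpy difference between the saddle point and the reactant. What does that quantity come to here? The saddle point stands at a barrier of 7.7 kcal/mol in enthalpy above the reactant at its lowest located minimum at ωB97M-V/def2-TZVP//B3LYP-D3(BJ)/def2-SVP in the gas phase. What about free energy, taken with harmonic modes? The answer is a barrier of 9.9 kcal/mol in free energy (harmonic, 1 atm) above the reactant at its lowest located minimum at ωB97M-V/def2-TZVP//B3LYP-D3(BJ)/def2-SVP in the gas phase. Does the treatment of the low modes matter? Handled after Grimme, they give a barrier of 9.4 kcal/mol in free energy (low modes after Grimme, 1 atm) above the reactant at its lowest located minimum at ωB97M-V/def2-TZVP//B3LYP-D3(BJ)/def2-SVP in the gas phase. And the standard state? With harmonic modes, the other standard state gives a barrier of 9.9 kcal/mol in free energy (harmonic, 1 M) above the reactant at its lowest located minimum at ωB97M-V/def2-TZVP//B3LYP-D3(BJ)/def2-SVP in the gas phase, and the low-mode treatment on that state gives a barrier of 9.4 kcal/mol in free energy (low modes after Grimme, 1 M) above the reactant at its lowest located minimum at ωB97M-V/def2-TZVP//B3LYP-D3(BJ)/def2-SVP in the gas phase.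

Now keep the geometries and ask what other levels give. The barrier in electronic energy above the reactant at its lowest located minimum in the gas phase, always with the saddle point and the minima on both sides as optimised at B3LYP-D3(BJ)/def2-SVP, comes to 11.7 kcal/mol at B3LYP-D3(BJ)/def2-SVP, 11.1 kcal/mol at B3LYP-D3(BJ)/def2-TZVP, 11.2 kcal/mol at M06-2X/6-31G(d), 9.8 kcal/mol at PBE0-D3(BJ)/def2-TZVP and 9.0 kcal/mol at ωB97M-V/def2-TZVP. How far does each stand from the level of the geometry? Set against B3LYP-D3(BJ)/def2-SVP, B3LYP-D3(BJ)/def2-TZVP//B3LYP-D3(BJ)/def2-SVP moves the barrier, counted from the reactant at its lowest located minimum, by 0.6 kcal/mol, which counts as about the same, both in electronic energy in the gas phase, and set against B3LYP-D3(BJ)/def2-SVP, M06-2X/6-31G(d)//B3LYP-D3(BJ)/def2-SVP moves the barrier, counted from the reactant at its lowest located minimum, by 0.5 kcal/mol, which counts as about the same, both in electronic energy in the gas phase. One further comparison remains: set against B3LYP-D3(BJ)/def2-SVP, PBE0-D3(BJ)/def2-TZVP//B3LYP-D3(BJ)/def2-SVP lowers the barrier, counted from the reactant at its lowest located minimum, by 1.9 kcal/mol, both in electronic energy in the gas phase.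

What of a surrounding continuum? Going from the gas phase to a conductor-like polarizable continuum model of acetonitrile at B3LYP-D3(BJ)/def2-SVP, in electronic energy, moves the barrier, counted from the reactant at its lowest located minimum, by 0.3 kcal/mol, which counts as about the same, and going from the gas phase to the SMD (solvation model based on density) continuum model of acetonitrile at B3LYP-D3(BJ)/def2-SVP, in electronic energy, moves the barrier, counted from the reactant at its lowest located minimum, by 0.1 kcal/mol, which counts as about the same. A second solvent remains to be asked about: going from the gas phase to a conductor-like polarizable continuum model of toluene at B3LYP-D3(BJ)/def2-SVP, in electronic energy, moves the barrier, counted from the reactant at its lowest located minimum, by 0.1 kcal/mol, which counts as about the same, and going from the gas phase to the SMD (solvation model based on density) continuum model of toluene at B3LYP-D3(BJ)/def2-SVP, in electronic energy, moves the barrier, counted from the reactant at its lowest located minimum, by 0.3 kcal/mol, which counts as about the same.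

Where does the step lead? The step carries a -52.0 kcal/mol reaction energy in electronic energy between the minima at the two ends of the path at ωB97M-V/def2-TZVP//B3LYP-D3(BJ)/def2-SVP in the gas phase. It carries a -42.1 kcal/mol reaction energy in electronic energy between the minima at the two ends of the path at B3LYP-D3(BJ)/def2-SVP in the gas phase.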